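Question: for the step below, how high is the barrier, how long are the two breaking bonds at the transition state, and where on the path does that transition state lie?

The forecaster could see the structures, the bonds that change, the level, the medium and what was asked, but it could see no number from the calculation. The reaction as drawn is `COC(OC)c1cccc(-[c:2]2[n:5][s:6][c:1](=O)[o:8]2)c1>>COC(OC)c1cccc([C:2]#[N+:5][S-:6])c1.O=[C:1]=[O:8]`. As drawn, from left to right, this step is a loss of carbon dioxide from a 1,3,4-oxathiazol-2-one to a nitrile sulfide.

The reactant holds a five-membered ring of two carbons, one nitrogen, one sulfur and one oxygen, and that ring is joined to a benzene ring. The benzene ring also carries a dimethyl acetal group, placed meta to the five-membered ring. C2 is the ring atom that bears the aryl group, and it is bonded to N5 and O8. C1 stands between S6 and O8 and carries a carbonyl oxygen. Read from left to right, C2-O8 and S6-C1 are the two bonds that break. C1 leaves with O8 and the carbonyl oxygen as carbon dioxide. C2, N5 and S6 stay linked as a chain that bears the aryl group. That chain is drawn with a triple bond between C2 and N5, a formal plus on N5 and a formal minus on S6. Nothing at the acetal carbon changes as drawn.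

What the forecaster made of these structures comes next. The forecaster reasoned that the acetal group is close to neutral electronically, so the aryl group should behave much like a plain phenyl group. It expected only mild conjugative stabilisation of the developing triple bond from that aryl group. It thought that the heteroatoms should stabilise the five-membered ring, and it concluded that the ring should resist opening. It inferred a figure for the barrier from that.

The forecaster expected the two bonds to break unevenly. It reasoned that S6-C1 is the longer and weaker bond and that the soft sulfur should let it extend the further. It reasoned that C2-O8 starts out the shorter and, mistakenly, that this bond should take on partial double-bond character as the nitrile forms (it is C1-O8 that becomes double, while C2-O8 breaks), and it guessed a smaller stretch there. The forecaster pictured the two bonds as only partly broken at the transition state and the carbon dioxide as still bent, and it concluded that the transition state should sit centrally between reactant and product.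

Now the calculation, one item at a time. How long are the breaking bonds once the path reaches its saddle point? The optimised structures have C2-O8 at 1.37 Å at the reactant end of the path and C2-O8 at 2.05 Å at the transition state. The forecast of 1.85 Å for C2-O8 is 0.20 Å shorter than the calculated value. The other ring bond that opens runs from S6-C1 at 1.79 Å at the reactant end of the path to S6-C1 at 2.19 Å at the transition state. The forecast of 2.35 Å for S6-C1 is 0.16 Å longer than the calculated value.

Next come the energies. For these, what follows is enthalpy at ωB97M-V/def2-TZVP on geometries from B3LYP-D3(BJ)/def2-SVP in the gas phase wherever nothing else is named, with each barrier counted from the reactant at its lowest located minimum. The whole step, from the reactant to carbon dioxide and the nitrile sulfide, comes out with a reaction energy of 20.3 kcal/mol in enthalpy between the separate, relaxed molecules of the two sides at ωB97M-V/def2-TZVP//B3LYP-D3(BJ)/def2-SVP in the gas phase. How high does the path climb on the way there? The barrier in enthalpy above the reactant at its lowest located minimum in the gas phase, always with the saddle point and the minima on both sides as optimised at B3LYP-D3(BJ)/def2-SVP, comes to 31.9 kcal/mol at B3LYP-D3(BJ)/def2-SVP, 32.3 kcal/mol at B3LYP-D3(BJ)/6-31G(d), 38.3 kcal/mol at M06-2X/def2-TZVP, 38.9 kcal/mol at ωB97X-D/def2-TZVP and 39.4 kcal/mol at ωB97M-V/def2-TZVP. The blind forecast of 32.0 kcal/mol for the barrier in enthalpy above the reactant at its lowest located minimum at ωB97M-V/def2-TZVP//B3LYP-D3(BJ)/def2-SVP in the gas phase lies 7.4 kcal/mol under the calculated value.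

The last question is where on the path the saddle point lies. For that, bond orders are Wiberg bond orders in the IAO basis and charges are IAO charges, at B3LYP-D3(BJ)/def2-SVP. The calculation has C2-O8 with a bond order of 0.27 at the transition state and S6-C1 with a bond order of 0.53. Beside them stand C2-N5 with a bond order of 2.22 and C1-O8 with a bond order of 1.54. The sulfur end carries 0.35 e on S6 at the reactant end of the path and then 0.11 e on S6 at the transition state. The departing carbon carries 0.37 e on C1 at the reactant end of the path and then 0.51 e on C1 at the transition state. The ring oxygen carries -0.30 e on O8 at the reactant end of the path and then -0.44 e on O8 at the transition state. In terms of progress, C2-O8 stands at 74% of its change in bond order, while S6-C1 stands at 50% of its change in bond order. The two breaking bonds have made 62% of their change in bond order on average. At the transition state, C2-O8 is further along than S6-C1. Along the path the bonds change in one stage, and along the path C2-O8 changes before S6-C1. The blind forecast that the transition state would be central does not hold: the transition state is late.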